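How high is the barrier of the step `C/[N+:1]([CH2-:6])=[CH:9]/C.C[CH:5]=[CH2:7]>>C[N:1]1[CH2:6][C@H:5](C)[CH2:7][C@H:9]1C`, and how far have the new bonds come at its transition state?

The forecaster could see the structures, the bonds that change, the level and the medium, and it could see no number of the calculation. As drawn, from left to right, this step is a 1,3-dipolar cycloaddition of an azomethine ylide to an alkene. Partner A is `[CH2-:6]/[N+:1](C)=[CH:9]\C`, which bears N1, C6 and C9, and partner B is `[CH2:7]=[CH:5]C`, which bears C5 and C7. In partner A, N1 carries a methyl group and is joined to C6 and C9. The drawing puts the positive charge on N1, the negative charge on the methylene end C6 and a double bond between N1 and C9, and C9 carries a methyl group. In partner B, C5 carries the methyl group and is double-bonded to the terminal carbon C7. The new bonds are C9-C7 and C6-C5. C6, the methylene end, meets the methyl-bearing carbon C5, and C9, the methyl-bearing end of partner A, meets the terminal carbon C7. The product thus has a ring of five atoms: N1, C6, C5, C7 and C9. C9-N1 drops to a single bond, and so does C7-C5. The answer has to settle three things from this drawing: the height of the barrier, the lengths of the two new bonds, and the position of the transition state on the path.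

The forecaster reasoned that the formation of two sigma bonds would make the step strongly exothermic. It concluded that the transition state should be early. It thought that partner A and partner B would offer no strong donor-acceptor pairing to lower the barrier. It expected the high-lying frontier orbital of partner A to do that work instead. The forecaster reasoned that C9-C7 should be the more advanced bond because the accepting orbital of the alkene should have its largest lobe on C7, a premise that is probably mistaken, as that orbital is about evenly shared or slightly larger on C5. It expected C6-C5 to stay somewhat behind, and it expected both bonds to remain well beyond single-bond lengths.

The energy account comes before the geometry. For all energies, the level is B3LYP-D3(BJ)/def2-TZVP//B3LYP-D3(BJ)/def2-SVP in the gas phase, the energies are given in electronic energy and a barrier is counted from the separated molecules, unless something else is named. The whole step comes with a reaction energy of -59.4 kcal/mol in electronic energy between the separate, relaxed molecules of the two sides at B3LYP-D3(BJ)/def2-TZVP//B3LYP-D3(BJ)/def2-SVP in the gas phase. For the climb to the transition state, the calculation gives a 3.5 kcal/mol barrier in electronic energy above the separated molecules at B3LYP-D3(BJ)/def2-TZVP//B3LYP-D3(BJ)/def2-SVP in the gas phase. The blind forecast of 11.0 kcal/mol for the barrier in electronic energy above the separated molecules at B3LYP-D3(BJ)/def2-TZVP//B3LYP-D3(BJ)/def2-SVP in the gas phase lies 7.5 kcal/mol over the calculated value.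

Reshaping the partners for the transition state has a price: the electronic distortion energy of partner A at B3LYP-D3(BJ)/def2-SVP in the gas phase, 8.7 kcal/mol, is larger than that of partner B, 5.7 kcal/mol. The distorted partners then meet with an electronic interaction energy of -14.2 kcal/mol between the two distorted partners at the transition state at B3LYP-D3(BJ)/def2-SVP in the gas phase.

Next come the frontier orbitals of the separated partners. Partner A has the HOMO of partner A at -4.1 eV at B3LYP-D3(BJ)/def2-SVP and the LUMO of partner A at 0.2 eV at B3LYP-D3(BJ)/def2-SVP. Partner B has the HOMO of partner B at -7.0 eV at B3LYP-D3(BJ)/def2-SVP and the LUMO of partner B at 0.4 eV at B3LYP-D3(BJ)/def2-SVP. Across the two partners, the gap from the HOMO of partner A to the LUMO of partner B at B3LYP-D3(BJ)/def2-SVP, 4.5 eV, is smaller than the gap from the HOMO of partner B to the LUMO of partner A at B3LYP-D3(BJ)/def2-SVP, 7.2 eV.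

The electrons can now be followed between the partners and on the atoms that meet. For this purpose, charges are IAO charges and bond orders are Wiberg bond orders in the IAO basis, at B3LYP-D3(BJ)/def2-SVP. Between the partners, partner A has given up 0.14 e of charge at the transition state, and partner B has taken up 0.14 e of charge at the transition state. The methylene end of partner A shows -0.41 e on C6 at the reactant end of the path and -0.31 e on C6 at the transition state. The terminal carbon in partner B, which meets C9, shows -0.31 e on C7 at the reactant end of the path and -0.33 e on C7 at the transition state.

The geometry comes next, with the end point of the path as the scale. The two new bonds finish with C9-C7 at 1.55 Å at the product end of the path and C6-C5 at 1.53 Å. The optimised structure of the saddle has C9-C7 at 2.45 Å at the transition state. The forecast of 2.20 Å for C9-C7 is 0.25 Å shorter than the calculated value. The other new bond stands with C6-C5 at 2.46 Å. The forecast of 2.32 Å for C6-C5 is 0.14 Å shorter than the calculated value and counts as a hit.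

The remaining question is the position of the transition state, and the bond orders speak to it. The bond order of C9-C7 at the transition state, 0.27, and that of C6-C5, 0.27, are about the same. Within the partners, the computed structure has a C9-N1 bond order of 1.31 at the transition state, a C6-N1 bond order of 1.30 and a C7-C5 bond order of 1.65. Along the path the bonds change in one stage, and along the path C6-C5 and C9-C7 change together. The two forming bonds have made 26% of their change in bond order on average at the transition state. The blind forecast that the transition state would be early holds: the transition state is early. B3LYP-D3(BJ)/def2-TZVP puts this step's reaction energy too high: on the same geometries ωB97M-V/def2-TZVP gives -71.1 kcal/mol.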